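`C[Si](C)(C)C[C:7]#[C:5][CH2:9][O:6][C:3](C)=[CH2:8]>>C[Si](C)(C)C[C:7]([CH2:8][C:3](C)=[O:6])=[C:5]=[CH2:9]`

`C[C:3](=[CH2:8])[O:6][CH2:9][C:5]#[C:7]c1ccc(Br)cc1>>C[C:3]([CH2:8][C:7](c1ccc(Br)cc1)=[C:5]=[CH2:9])=[O:6]`

The two reactions drawn here belong to one class: read from left to right, each is a propargyl Claisen-type [3,3]-sigmatropic rearrangement to an allene.

The two structures differ at one spot, the group on C7: the (trimethylsilyl)methyl member carries a methylene there that leads on to a silicon atom with three methyl groups, and the 4-bromophenyl member carries a benzene ring with bromine at the position opposite C7. Everything else in the two drawings is identical. Each starting molecule is an ether. O6 joins C9, a methylene attached to the alkyne C5-C7, to C3, the inner carbon of an alkene that bears a methyl group and ends in the methylene C8. In both reactions the new bond C8-C7 forms and O6-C9 breaks, and the reacting atoms form a ring of six atoms at the transition state. C3-O6 rises to a double bond, C8-C3 drops to a single bond, C9-C5 rises to a double bond, and C5-C7 drops from a triple to a double bond. The changed group sits directly on C7, an atom that gains a bond. Each product is an allene running C9, C5, C7, with the changed group on C7 beside a chain through C8 to the ketone C3-O6, whose C3 keeps its methyl group.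

The barriers are given in electronic energy, in the gas phase; the two barriers have the same kind of zero: the reactant at its lowest located minimum; two barriers that lie 1.0 kcal/mol or less apart count as too close to call; no structure is optimised anew for either level: the geometries are those of B3LYP-D3(BJ)/def2-SVP.

The (trimethylsilyl)methyl member comes to a barrier of 31.6 kcal/mol at B3LYP/def2-SVP, the 4-bromophenyl member to one of 32.8 kcal/mol: the two lie 1.2 kcal/mol apart, and the (trimethylsilyl)methyl member has the lower barrier.

At B3LYP-D3(BJ)/def2-SVP, the (trimethylsilyl)methyl member has a barrier of 27.8 kcal/mol and the 4-bromophenyl member one of 28.2 kcal/mol; with 0.4 kcal/mol between the two, the barriers are too close to call.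

The change from B3LYP/def2-SVP to B3LYP-D3(BJ)/def2-SVP moves the (trimethylsilyl)methyl member's barrier by -3.8 kcal/mol and the 4-bromophenyl member's by -4.6 kcal/mol; with its sign, as the 4-bromophenyl member's barrier less the (trimethylsilyl)methyl member's, the gap reads +1.2 kcal/mol and then +0.4 kcal/mol: a move of 0.8 kcal/mol.

For the 100 pairs counted in this class, which 73 reactions make up, 3.0 kcal/mol is the median size of a barrier's move and 0.7 kcal/mol that of a gap's; eight of ten gaps move by 1.1 kcal/mol or less; of the 80 pairs with a called gap at B3LYP/def2-SVP the order is the same at B3LYP-D3(BJ)/def2-SVP for 66, the other way round for 3 and too close to call for 11; this pair is among those counted.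

Turning to a further pair of the class, the gap at B3LYP-D3(BJ)/def2-SVP is usually found within 1.1 kcal/mol of the gap at B3LYP/def2-SVP; a barrier by itself moves by 3.0 kcal/mol in the median, at least twice as far as a gap (0.7 kcal/mol); the 1.1 kcal/mol comes from the spread of the gaps' moves and says nothing of the error of either level.

With 0.8 kcal/mol, the move of this pair's gap lies within the allowance of 1.1 kcal/mol; the (trimethylsilyl)methyl member has the lower barrier at B3LYP/def2-SVP; at B3LYP-D3(BJ)/def2-SVP the two are too close to call.

How often such an estimate holds was counted on some computed cases of the class; for further cases it may hold less often.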